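Student: How would I work out what happens in this fragmentation, and how high it stands, from the structures alone?

Let us begin with the problem as it is set. Take the step `C[C:5](=O)[CH:2]=[C:1](N)[NH2:6]>>C[C:5](=O)[NH2:6].N[C:1]#[CH:2]`, in which one molecule gives two. What follows is electronic energy at B3LYP-D3/TZVP in the gas phase wherever nothing else is named, with each barrier counted from the reactant as the data set optimised it on its own. The energies are the RGD1 data set's own, at B3LYP-D3/TZVP; the set assigned the saddle point to this reaction with a trained classifier and reports no path followed from it at a DFT level; bond orders and charges are ours, at B3LYP-D3(BJ)/def2-SVP on the data set's geometries. Wanted are the barrier and the reaction energy of the step.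

Now the solution, and we read the structures before anything else. In the reactant `C[C:5](=O)[CH:2]=[C:1](N)[NH2:6]`, the acetyl carbon C5 is bonded to C2. C2 is drawn with a double bond to C1, and C1 bears two amino groups, one of which is N6. In the products, N6 is bonded to C5 in `C[C:5]([NH2:6])=O`, while C1 and C2 remain bonded to each other in `[CH:2]#[C:1]N` and keep the other amino group. Setting the two drawings side by side gives the bookkeeping. C5-N6 forms. C5-C2 breaks. C1-N6 breaks. Between C1 and C2 the drawn double bond becomes a triple bond. The four atoms C5, C2, C1 and N6 are joined in a loop, so the transition state is a ring of four atoms.

How high should such a ring stand? The forecaster reasoned that an exchange of two sigma bonds in a four-membered ring would be costly. It reasoned that orbital overlap would be poor and that the ring angles would be pinched. It also argued that the reactant's delocalisation would have to be given up. The forecaster expected the alkyne fragment to be rich in energy, so it expected the barrier to stand above the product energy.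

What the calculation gives for the climb is a 90.1 kcal/mol barrier in electronic energy at B3LYP-D3/TZVP in the gas phase (above the reactant as the data set optimised it on its own). On the height, the blind forecast of 52.0 kcal/mol for the barrier in electronic energy at B3LYP-D3/TZVP in the gas phase (above the reactant as the data set optimised it on its own) came out 38.1 kcal/mol too low. For the balance between the two sides the calculation gives a reaction energy of 46.1 kcal/mol in electronic energy at B3LYP-D3/TZVP in the gas phase (between the molecules of the two sides, each as the data set optimised it on its own). The way back then has a reverse barrier of 44.0 kcal/mol in electronic energy at B3LYP-D3/TZVP in the gas phase (above the separate products, each as the data set optimised it on its own).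

The next question is what the ring looks like at the saddle point. The forecaster thought that N6 would act as a nucleophile toward C5 as an electrophile, so it expected the new bond between them to be fairly advanced. It reasoned that the second amino group would stabilise positive character on C1 as N6 departs, so it expected the distance from C1 to N6 to stay moderate. It guessed that both distances would differ from ordinary single-bond lengths.

The calculated geometry has C5-N6 at 1.57 Å and C5-C2 at 1.64 Å and C1-N6 at 2.18 Å at the transition state. On the forming bond, the forecast of 1.80 Å for C5-N6 came out 0.23 Å too long. On the breaking bond to nitrogen, the forecast of 1.72 Å for C1-N6 came out 0.46 Å too short.

Distances alone do not tell how far each bond has changed, and for that we turn to bond orders; the charges are IAO charges and the bond orders are of Wiberg's kind, in the IAO basis, at B3LYP-D3(BJ)/def2-SVP on the data set's geometries. On how far each has come: C5-N6 stands at 65% of its change in bond order at the transition state, and C1-N6 stands at 77% of its change in bond order. For the carbon-carbon bond that breaks, C5-C2 stands at 35% of its change in bond order. Comparing it with the forming bond, at the transition state, C5-N6 is further along than C5-C2. Of the two breaking bonds, the bond order of C5-C2 at the transition state, 0.73, is larger than that of C1-N6, 0.26. The bond between the two carbons that stay joined shows a C1-C2 bond order of 2.00 at the transition state. As for where the saddle point stands between the two sides, the saddle point is central.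

Answer: a barrier of 90.1 kcal/mol in electronic energy at B3LYP-D3/TZVP in the gas phase (above the reactant as the data set optimised it on its own); a reaction energy of 46.1 kcal/mol in electronic energy at B3LYP-D3/TZVP in the gas phase (between the molecules of the two sides, each as the data set optimised it on its own).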